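The bonds to make in `O=[C:4]=[C:1](Cl)Cl.FC(F)(F)[C:7]#[C:6]Cc1ccccc1>>O=[C:4]1[C:1](Cl)(Cl)[C:6](Cc2ccccc2)=[C:7]1C(F)(F)F` are C1-C6 and C4-C7. No bond is drawn as breaking outright. C1-C4 drops to a single bond, and the triple bond C7-C6 drops to a double bond. C1 carries the two chlorines and C4 the oxygen, while C6 carries the benzyl group and C7 the trifluoromethyl group. C4, C1, C6 and C7 end up in a four-membered ring, with the oxygen on C4 as a ketone. The step drawn here, read from left to right, is a [2+2] cycloaddition of a ketene with an alkyne to a cyclobutenone.

As someone who has to plan around a step like this, I want two things from the calculation. How high is the climb to the saddle point, and how far apart do the numbers lie from one level to the next? The saddle point and the minima on both sides were optimised at B3LYP-D3(BJ)/def2-SVP, and every other level here is a single point on those same structures. Throughout, energies are given in electronic energy at B3LYP-D3(BJ)/def2-SVP in the gas phase and a barrier is counted from the complex of the two partners, unless something else is named. On its own structures the step comes out with a barrier of 18.9 kcal/mol above the complex of the two partners, in electronic energy at B3LYP-D3(BJ)/def2-SVP in the gas phase.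

Now the other levels, one method at a time. The first single point delivers a barrier of 16.0 kcal/mol above the complex of the two partners, in electronic energy at PBE0-D3(BJ)/def2-SVP//B3LYP-D3(BJ)/def2-SVP in the gas phase. A second basis set with that same method delivers a barrier of 16.0 kcal/mol above the complex of the two partners, in electronic energy at PBE0-D3(BJ)/def2-TZVP//B3LYP-D3(BJ)/def2-SVP in the gas phase. Then comes another method, which returns a barrier of 22.0 kcal/mol above the complex of the two partners, in electronic energy at ωB97X-D/def2-SVP//B3LYP-D3(BJ)/def2-SVP in the gas phase. Its second basis set returns a barrier of 22.4 kcal/mol above the complex of the two partners, in electronic energy at ωB97X-D/def2-TZVP//B3LYP-D3(BJ)/def2-SVP in the gas phase. A third basis set with it returns a barrier of 22.3 kcal/mol above the complex of the two partners, in electronic energy at ωB97X-D/6-311+G(d,p)//B3LYP-D3(BJ)/def2-SVP in the gas phase.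

How much energy does the whole step give up on the way to the ring? The level of the structures themselves arrives at a -52.1 kcal/mol reaction energy between the minima at the two ends of the path, in electronic energy at B3LYP-D3(BJ)/def2-SVP in the gas phase. Taking the single points in the same order, the next entry is a -61.8 kcal/mol reaction energy between the minima at the two ends of the path, in electronic energy at PBE0-D3(BJ)/def2-SVP//B3LYP-D3(BJ)/def2-SVP in the gas phase. Beside it stands a -56.8 kcal/mol reaction energy between the minima at the two ends of the path, in electronic energy at PBE0-D3(BJ)/def2-TZVP//B3LYP-D3(BJ)/def2-SVP in the gas phase. The other method opens with a -58.3 kcal/mol reaction energy between the minima at the two ends of the path, in electronic energy at ωB97X-D/def2-SVP//B3LYP-D3(BJ)/def2-SVP in the gas phase. Its second basis set brings a -52.7 kcal/mol reaction energy between the minima at the two ends of the path, in electronic energy at ωB97X-D/def2-TZVP//B3LYP-D3(BJ)/def2-SVP in the gas phase. Its third brings a -54.8 kcal/mol reaction energy between the minima at the two ends of the path, in electronic energy at ωB97X-D/6-311+G(d,p)//B3LYP-D3(BJ)/def2-SVP in the gas phase.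

Back to the barrier, and to the gap between each single point and the level of the structures, in the same order. Set against B3LYP-D3(BJ)/def2-SVP, PBE0-D3(BJ)/def2-SVP//B3LYP-D3(BJ)/def2-SVP lowers the barrier, counted from the complex of the two partners, by 2.9 kcal/mol; both barriers are in electronic energy in the gas phase. For the second basis set with that method, set against B3LYP-D3(BJ)/def2-SVP, PBE0-D3(BJ)/def2-TZVP//B3LYP-D3(BJ)/def2-SVP lowers the barrier, counted from the complex of the two partners, by 2.9 kcal/mol; both barriers are in electronic energy in the gas phase. Turning to the other method, set against B3LYP-D3(BJ)/def2-SVP, ωB97X-D/def2-SVP//B3LYP-D3(BJ)/def2-SVP raises the barrier, counted from the complex of the two partners, by 3.1 kcal/mol; both barriers are in electronic energy in the gas phase. With its second basis set, set against B3LYP-D3(BJ)/def2-SVP, ωB97X-D/def2-TZVP//B3LYP-D3(BJ)/def2-SVP raises the barrier, counted from the complex of the two partners, by 3.5 kcal/mol; both barriers are in electronic energy in the gas phase. And with its third, set against B3LYP-D3(BJ)/def2-SVP, ωB97X-D/6-311+G(d,p)//B3LYP-D3(BJ)/def2-SVP raises the barrier, counted from the complex of the two partners, by 3.4 kcal/mol; both barriers are in electronic energy in the gas phase.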